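The forecaster could see the two drawn structures, `O=C[C@@H]1NC[C@@H]1O` and `O=C[C@@H]1[NH2+]C[C-]1O`, and the list of bonds that change. It could see no length, no charge and no energy from any calculation. With labels the step is `O=C[C@@H]1[NH:4]C[C@@H:5]1O>>O=C[C@@H]1[NH2+:4]C[C-:5]1O`. The starting material is a four-membered ring holding one nitrogen, N4. One ring carbon carries the aldehyde group, and another ring carbon, C5, carries the hydroxyl group and the hydrogen H5. In this step C5-H5 breaks and N4-H5 forms. The product as drawn has a positive formal charge on N4 and a negative one on C5, and the ring is kept.

The forecaster pictured the hydrogen crossing in a cramped arrangement, and it thought that both partial bonds would be badly bent away from where the orbitals point. It reasoned that the hydrogen on C5 should have little acidity, since the hydroxyl group was thought to give a carbanion almost no support. The forecaster judged that the aldehyde group could not help either, because it stands on a different carbon. It also reasoned that setting up two opposite charges in a small ring with no surroundings would be costly. From all this the forecaster expected a very high barrier. It expected the bond from carbon to hydrogen to be considerably stretched at the top of the path, and it expected the new bond to nitrogen to be close to its final length there.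

Now the calculation, geometry to begin with. The reacting atoms form a ring of four atoms at the transition state. The calculation gives C5-H5 measuring 1.10 Å at the reactant end of the path, and for the other bond it gives N4-H5 measuring 1.02 Å at the product end of the path. At the saddle point it finds N4-H5 at 1.20 Å and C5-H5 at 1.63 Å at the transition state, with a single imaginary frequency of 1374i cm-1. As for the sequence, along the path C5-H5 and N4-H5 change together.

For the electrons a convention is needed: bond orders are Wiberg bond orders in the IAO basis and charges are IAO charges, at B3LYP-D3(BJ)/def2-SVP. The calculation then gives a bond order of 0.53 for N4-H5 at the transition state and a bond order of 0.32 for C5-H5. For the carbon that gives up its hydrogen it finds C5 with a charge of 0.10 e at the reactant end of the path and then C5 with a charge of -0.14 e at the transition state.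

How high is the climb? On the convention, energies are given in electronic energy at M06-2X/def2-TZVP//B3LYP-D3(BJ)/def2-SVP in the gas phase, unless something else is named, and a barrier is counted from the minimum at the reactant end of the path. The calculation gives a 78.9 kcal/mol barrier in electronic energy above the minimum at the reactant end of the path at M06-2X/def2-TZVP//B3LYP-D3(BJ)/def2-SVP in the gas phase. For the step as a whole it gives a reaction energy of 63.4 kcal/mol in electronic energy between the minima at the two ends of the path at M06-2X/def2-TZVP//B3LYP-D3(BJ)/def2-SVP in the gas phase.

That leaves the four guesses, one by one. On the height: the blind forecast of 65.0 kcal/mol for the barrier in electronic energy above the minimum at the reactant end of the path at M06-2X/def2-TZVP//B3LYP-D3(BJ)/def2-SVP in the gas phase came out 13.9 kcal/mol too low. On the new bond to nitrogen: the blind forecast of 1.30 Å for N4-H5 at the transition state came out 0.10 Å too long, which counts as a hit. On the bond that carbon gives up: the forecast of 1.40 Å for C5-H5 came out 0.23 Å too short. On the place of the saddle point along the path: the blind forecast that the transition state would be late holds: this is a late transition state.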